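B: How high is the barrier for this step, and where does the step end?

A: Let us start from the drawing and leave the height for the close. The reaction is `C[S@H+:6][Si-:7](c1cccc(F)c1)c1cccc(F)c1>>C[S:6][SiH:7](c1cccc(F)c1)c1cccc(F)c1`

B: What kind of step is this?

A: The step drawn here, read from left to right, is a shift of a hydrogen from sulfur to silicon in the Lewis adduct of a silylene with a single thiol molecule, the second half of the insertion into the S-H bond, computed in the gas phase.

B: Take me through the left side. What is bonded to what?

A: S6 carries a methyl group and the hydrogen H6, and it bears a formal positive charge. Si7 is bonded to S6 and to two aryl rings, each with a fluorine meta to the silicon, and it bears a formal negative charge.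

B: And the right side?

A: Both formal charges are gone. The former H6 now stands on Si7, and S6 keeps its methyl group and its link to Si7. Si7-H6 forms and S6-H6 breaks.

B: Two atoms already joined, then, and a hydrogen passing from one to the other. How long are the two bonds at the transition state, and which has moved further?

A: Charges are IAO charges and bond orders are Wiberg bond orders in the IAO basis, at B3LYP-D3(BJ)/def2-SVP. The optimised saddle point has Si7-H6 at 1.68 Å and S6-H6 at 1.60 Å at the transition state.

B: What are those lengths at the ends of the path?

A: The path starts with S6-H6 measuring 1.35 Å at the reactant end of the path and finishes with Si7-H6 measuring 1.49 Å at the product end of the path.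

B: And in bond order?

A: The saddle point has a bond order of 0.50 for Si7-H6 at the transition state and a bond order of 0.46 for S6-H6. Si7-H6 stands at 56% of its change in bond order, and S6-H6 stands at 55% of its change in bond order. Si7-H6 and S6-H6 are about equally far along at the transition state, with a synchronicity of 0.99 at the transition state.

B: Where does that put the saddle point between the two ends, and how many stages does the path have?

A: The transition state is central, and the path has a single stage.

B: Sulfur and silicon stay bonded from end to end. What does their link show at the saddle point?

A: That link has a bond order of 0.70 for Si7-S6 at the transition state.

B: The drawing puts a positive charge on sulfur and a negative one on silicon. Which atom gives up electrons as the hydrogen crosses?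

A: Si7 shows a charge of 0.27 e on Si7 at the reactant end of the path and a charge of 0.47 e on Si7 at the transition state. S6 shows a charge of 0.19 e on S6 at the reactant end of the path and a charge of -0.04 e on S6 at the transition state. H6 shows a charge of 0.10 e on H6 at the reactant end of the path and a charge of 0.06 e on H6 at the transition state.

B: Now the height I asked for.

A: What follows is electronic energy at ωB97M-V/def2-TZVP on geometries from B3LYP-D3(BJ)/def2-SVP in the gas phase, with each barrier counted from the minimum at the reactant end of the path, wherever nothing else is named. The climb to the saddle point comes out as a 16.1 kcal/mol barrier above the minimum at the reactant end of the path, in electronic energy at ωB97M-V/def2-TZVP//B3LYP-D3(BJ)/def2-SVP in the gas phase.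

B: And the end of the step?

A: The step closes with a reaction energy that comes to -49.3 kcal/mol between the minima at the two ends of the path, in electronic energy at ωB97M-V/def2-TZVP//B3LYP-D3(BJ)/def2-SVP in the gas phase.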